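Question: what barrier does the step `C[S@:9](=O)C1CC1.Clc1ccc([C:1](=[O:8])[O:5][OH:2])cc1>>C[S@:9](=O)(C1CC1)=[O:2].Clc1ccc([C:1]([OH:8])=[O:5])cc1` have in each of two calculations on one set of geometries, where does the difference between them stand among steps of its class, and what allowance does a next step of that class need?

The bonds to be made are S9-O2 and H2-O8; the bonds to be broken are O2-H2 and O2-O5. The step drawn here, read from left to right, is an oxidation of a sulfoxide to a sulfone by a peracid. The barrier is computed for the neutral sulfoxide and the neutral peracid in the gas phase, so it gives no rate, and this step alone does not show how a sulfoxide compares with its sulfide.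

The sulfoxide reacts at S9. This sulfur carries a methyl group, a cyclopropyl group with its three-membered ring, and one oxygen on a double bond, and it is drawn with a defined configuration. The peracid has a benzene ring with chlorine para to the ring carbon that bears C1. C1 has a double bond to O8 and a single bond to O5, and O5 has a single bond to O2, which carries H2. O2 is the terminal oxygen of that chain. The drawing takes O2 from the peracid onto S9 and passes H2 from O2 to O8. Within the acid group, O5-C1 rises to a double bond while C1-O8 drops to a single bond. In the sulfone, S9 bears two oxygens on double bonds beside its methyl and cyclopropyl groups; in the carboxylic acid, the former H2 sits on O8 and the double bond lies at O5.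

Electronic energies in the gas phase, barriers from the separated molecules; both levels on geometries from B3LYP-D3(BJ)/def2-SVP. +0.7 kcal/mol: by so much this step's barrier moves from B3LYP-D3(BJ)/def2-SVP, 4.9 kcal/mol, to B3LYP-D3(BJ)/def2-TZVP, 5.6 kcal/mol. Eight of ten of the 44 steps of its class computed alike show a move between +0.3 kcal/mol and +1.9 kcal/mol, with a median of +1.0 kcal/mol: this step lies inside that span. The rule to carry over to a next step of this class computed alike: barrier at B3LYP-D3(BJ)/def2-SVP plus the class's median gives the barrier at B3LYP-D3(BJ)/def2-TZVP, within 0.9 kcal/mol for eight of ten or more of the steps counted. On this step itself the barrier at B3LYP-D3(BJ)/def2-SVP lies 0.7 kcal/mol from the one at B3LYP-D3(BJ)/def2-TZVP; the median added brings it to 5.9 kcal/mol, 0.3 kcal/mol away: within the allowance. This step belongs to the 44 steps counted.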